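`C/[N+:4]([O-:1])=[CH:5]/c1ccccc1F.C[C:8]1=[CH:6]C1`

Start with what stands on the reacting atoms. In the first partner, N4 carries a methyl group beside O1, while C5 carries one hydrogen and a benzene ring with a fluorine on the ring carbon next to the point of attachment. In the second partner, C8 carries a methyl group and C6 a hydrogen, and these two carbons share a three-membered ring with one further carbon. The reaction as drawn is `C/[N+:4]([O-:1])=[CH:5]/c1ccccc1F.C[C:8]1=[CH:6]C1>>C[N:4]1[O:1][C@@:8]2(C)C[C@H:6]2[C@H:5]1c1ccccc1F`. Two new bonds close the ring, C5-C6 and O1-C8. C6-C8 drops to a single bond, and so does C5-N4.

As drawn, from left to right, this step is a 1,3-dipolar cycloaddition of a nitrone to an alkene. The group on the reacting carbon of the ring sits under the dipole's middle atom, and the ring that holds the reacting double bond points away from that atom.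

The forecaster reasoned that the pinched double bond of the three-membered ring should bend easily along the path. It reasoned that this would bring the barrier well below that of an ordinary alkene. The forecaster thought that losing the conjugation between the fluorinated ring and the dipole would push the barrier back up slightly. Both methyl groups were expected to matter little. The reaction was expected to run strongly downhill, with two pi bonds traded for two sigma bonds and the tension of the small ring released. The forecaster assumed that the fused product would keep part of that tension. It also thought that the weak nitrogen-oxygen bond would hold the product back from the stability of a carbocycle.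

To put numbers on the climb, the level is ωB97M-V/def2-TZVP//B3LYP-D3(BJ)/def2-SVP in the gas phase, the energies are given in electronic energy and a barrier is counted from the separated molecules, unless something else is named. The saddle point comes with a barrier of 9.2 kcal/mol above the separated molecules, in electronic energy at ωB97M-V/def2-TZVP//B3LYP-D3(BJ)/def2-SVP in the gas phase. The blind forecast of 9.0 kcal/mol for the barrier in electronic energy above the separated molecules at ωB97M-V/def2-TZVP//B3LYP-D3(BJ)/def2-SVP in the gas phase proved 0.2 kcal/mol too low, which counts as a hit.

Now the choice of method. Keeping the structures of the saddle point and of the minima on both sides as B3LYP-D3(BJ)/def2-SVP gave them, the barrier in electronic energy above the separated molecules in the gas phase is 4.6 kcal/mol at B3LYP-D3(BJ)/def2-SVP, 9.5 kcal/mol at B3LYP-D3(BJ)/def2-TZVP, 8.5 kcal/mol at PBE0-D3(BJ)/def2-TZVP, 11.6 kcal/mol at ωB97X-D/def2-TZVP and 9.2 kcal/mol at ωB97M-V/def2-TZVP. Taking the methods one at a time, going from B3LYP-D3(BJ)/def2-SVP to B3LYP-D3(BJ)/def2-TZVP//B3LYP-D3(BJ)/def2-SVP, in electronic energy in the gas phase, raises the barrier, counted from the separated molecules, by 4.9 kcal/mol. In the same way, going from B3LYP-D3(BJ)/def2-SVP to PBE0-D3(BJ)/def2-TZVP//B3LYP-D3(BJ)/def2-SVP, in electronic energy in the gas phase, raises the barrier, counted from the separated molecules, by 3.9 kcal/mol. Finally, going from B3LYP-D3(BJ)/def2-SVP to ωB97X-D/def2-TZVP//B3LYP-D3(BJ)/def2-SVP, in electronic energy in the gas phase, raises the barrier, counted from the separated molecules, by 7.0 kcal/mol.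

Now to where the step leads. The path closes on a reaction energy of -47.8 kcal/mol between the minima at the two ends of the path, in electronic energy at ωB97M-V/def2-TZVP//B3LYP-D3(BJ)/def2-SVP in the gas phase. The geometry method gives a reaction energy of -38.7 kcal/mol between the minima at the two ends of the path, in electronic energy at B3LYP-D3(BJ)/def2-SVP in the gas phase. The full reaction comes to a reaction energy of -55.1 kcal/mol between the separate, relaxed molecules of the two sides, in electronic energy at ωB97M-V/def2-TZVP//B3LYP-D3(BJ)/def2-SVP in the gas phase. The blind forecast of -52.0 kcal/mol for the reaction energy in electronic energy between the separate, relaxed molecules of the two sides at ωB97M-V/def2-TZVP//B3LYP-D3(BJ)/def2-SVP in the gas phase proved 3.1 kcal/mol too high.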